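Exam question: follow the step `Cl[C:6]#[N+:4][N-:7]c1ccccc1.c1cc(C[C:2]#[CH:8])co1>>Cl[c:6]1[n:4][n:7](-c2ccccc2)[cH:8][c:2]1Cc1ccoc1` from its reactant end to its product end, and state where the transition state lies and what barrier the step has.

The ring of atoms in which the bonds change has five members: C6, N4 and N7 come from `Cl[C:6]#[N+:4][N-:7]c1ccccc1`, C2 and C8 from `c1cc(C[C:2]#[CH:8])co1`. In the one partner, C6 carries the chlorine and is triple-bonded to N4, which bears the formal positive charge; N4 is joined to N7, which bears the formal negative charge and carries the phenyl ring. In the other partner, C2 and C8 are the two carbons of the triple bond: C8 is the terminal carbon with its hydrogen, and C2 carries the methylene group that links the alkyne to the furan ring. As drawn, from left to right, this step is a 1,3-dipolar cycloaddition of a nitrile imine to an alkyne. The atoms C6 and N7 are the two ends of the three-atom unit C6, N4, N7, and C2 and C8 are the two ends of the triple bond that meets it: C6 goes to C2, and N7 goes to C8. Two new bonds close the ring, C6-C2 and N7-C8. The ring made in this way is the five-membered ring of `Cl[c:6]1[n:4][n:7](-c2ccccc2)[cH:8][c:2]1Cc1ccoc1`, in which C6 carries the chlorine, N7 the phenyl ring and C2 the methylene group. C6-N4 and C2-C8 are drawn as triple bonds on the left and as ring bonds on the right, and N4 and N7 stay bonded on both sides.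

The path comes next. What follows is electronic energy at B3LYP-D3(BJ)/def2-SVP in the gas phase wherever nothing else is named, with each barrier counted from the complex of the two partners. Charges are IAO charges and bond orders are Wiberg bond orders in the IAO basis.

Take C6 and C2, and N7 and C8: at 2% of the stretch of the path in which the bonds change the electronic energy at B3LYP-D3(BJ)/def2-SVP in the gas phase is 5.7 kcal/mol above the complex of the two partners, with C6-C2 at 2.61 Å (bond order 0.08), N7-C8 at 2.63 Å (0.07).

Where does the transition state lie? The transition state lies at 19% of the stretch of the path in which the bonds change. How far have the bond changes come there? Judged by how far the bond changes have come at the transition state, 14% on average (under 40% early, over 60% late), the transition state is early; the per cent of the stretch says where it lies on the way, which is another measure. How high is the barrier? The climb comes out as a barrier of 7.3 kcal/mol in electronic energy above the complex of the two partners at B3LYP-D3(BJ)/def2-SVP in the gas phase. Beside it stands a barrier of 9.6 kcal/mol in electronic energy above the complex of the two partners at ωB97M-V/def2-TZVP//B3LYP-D3(BJ)/def2-SVP in the gas phase.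

Along the path the bonds change in one stage.

Now return to C6 and C2, and to N7 and C8: at 97% of the stretch of the path in which the bonds change the electronic energy at B3LYP-D3(BJ)/def2-SVP in the gas phase is 84.9 kcal/mol below the complex of the two partners, with C6-C2 at 1.47 Å (bond order 1.19), N7-C8 at 1.47 Å (1.14).

The point at 97% of that stretch is not the path's end: its energy stands 22.5 kcal/mol above the minimum at the product end of the path. The calculation gives a reaction energy in electronic energy between the minima at the two ends of the path at B3LYP-D3(BJ)/def2-SVP in the gas phase that comes to -107.4 kcal/mol.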